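For the step `C1CCc2c[c:2]([cH:9][cH:3]c2N1C(=O)c1occc1)N(S(=O)(=O)c1ccc(cc1)OC)S(=O)(c1ccc(OC)cc1)=O.[CH3:5]>>S(=O)(=O)(N([C:2]1[C@@H:9]([CH:3]=C2N(C(c3ccco3)=O)CCCC2=C1)[CH3:5])S(=O)(c1ccc(OC)cc1)=O)c1ccc(cc1)OC`, what is the barrier, and how long is C9-C5 in the transition structure?

The forecaster thought that C9 would become a tetrahedral centre and that the ring would give way to a radical spread over C2, C3 and the carbon para to C9. As drawn, the step is an addition of a small carbon radical to a ring carbon of a six-membered aromatic ring.

Let us read the drawing together. C9 is a ring carbon bearing hydrogen, and it sits between C2 and C3. C2 carries a nitrogen with two sulfonyl groups. The aromatic ring shares two carbons with a six-membered ring that holds the amide nitrogen. In the drawn product C9 bears the methyl carbon C5, and C2-C9 and C9-C3 each drop to a single bond.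

Now back to the forecaster's reasoning. The forecaster pictured the methyl radical as small and reactive, with slight nucleophilic character. It expected an early transition state with a long forming bond. It took simple benzene rings as the yardstick, and it thought that this barrier would differ from theirs only slightly. The group on C2 should withdraw electrons and should suit such a radical. Its nitrogen lone pair should also give some stabilization at a carbon taking up spin. The forecaster judged that the amide nitrogen would help little and that the para alkyl substituent would help slightly. It assumed that the sulfonyl groups would cost only a small penalty because the methyl should approach from above the ring. Attraction between the radical and the sulfonyl oxygens and aryl rings should lower the electronic energy. The forecaster concluded that the barrier would lie a little below that of benzene.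

Now for what the calculation gives. Before any energy, we need its terms: barriers start from the isolated molecules, in gas-phase electronic energy. The source of geometries and energies is the neural network potential OrbMol v2.

Here is the answer to your first question. This step has a 6.6 kcal/mol barrier. The blind forecast of 6.5 kcal/mol for the barrier lies 0.1 kcal/mol under the calculated value. The two sides of the step differ by a -18.9 kcal/mol reaction energy between the separated, relaxed molecules of both sides. One starting conformer underlies the barrier.

Your second question concerns geometry, so let us begin with the ring bonds around C9. The calculated structures show a C2-C9 length of 1.39 Å in the path's first minimum and a C9-C3 distance of 1.38 Å in the path's first minimum. The saddle point has a C2-C9 separation of 1.41 Å in the transition state and a C9-C3 distance of 1.41 Å in the transition structure. The radical formed in this step has a C2-C9 distance of 1.50 Å at the path's product end and a C9-C3 distance of 1.49 Å at the product end of the path.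

Now the new bond itself. The radical formed in the step has C9-C5 measuring 1.54 Å at the path's product end. The saddle point has C9-C5 at 2.18 Å in the transition state. The guess of 2.30 Å for C9-C5 is 0.12 Å longer than the calculated value. The potential approximates ωB97M-V with def2-TZVPD. The energy of the separated reactants was raised by four tenths of a kcal/mol, to agree with DFT on similar steps.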